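`COc1ccc([C:8]2=[CH:1][CH2:5][O:2][C:4](=O)[C@H:3]2C)cc1`

Notes to self on this step, starting from what is drawn: a para-methoxyphenyl group sits on C8, a methyl group and one hydrogen sit on C3, and a carbonyl oxygen sits on C4. C1 has one hydrogen and C5 has two. The whole reaction as drawn: `COc1ccc([C:8]2=[CH:1][CH2:5][O:2][C:4](=O)[C@H:3]2C)cc1>>COc1ccc(/[C:8]([CH:1]=[CH2:5])=[CH:3]\C)cc1.O=[C:4]=[O:2]`. The step drawn here, read from left to right, is a retro-hetero-Diels-Alder loss of carbon dioxide from a 3,6-dihydro-2-pyranone to a diene.

The reactant, `COc1ccc([C:8]2=[CH:1][CH2:5][O:2][C:4](=O)[C@H:3]2C)cc1`, is a dihydropyranone with an aryl substituent and a methyl substituent. Its ring has six atoms, five carbons and one oxygen. In ring order, C8 is double-bonded to C1, C1 is bonded to C5, C5 to the ring oxygen O2, O2 to the carbonyl carbon C4, C4 to C3, and C3 to C8, which closes the ring. C3 is the one stereocentre drawn in the reactant.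

The product side has two separate molecules: the diene `COc1ccc(/[C:8]([CH:1]=[CH2:5])=[CH:3]\C)cc1` and carbon dioxide, `O=[C:4]=[O:2]`. C3-C4 breaks. C5-O2 breaks. O2-C4 rises to a double bond, which gives carbon dioxide its two double bonds, with C4 in the centre. C3-C8 rises to a double bond, and C1-C5 rises to a double bond. C8-C1 drops to a single bond, and it now links the two double bonds of the diene. The diene chain reads C5, C1, C8, C3, with C5 as a methylene end. The diene has no stereocentre; its C3-C8 double bond is drawn with a defined geometry.

Both levels are run on one set of geometries, from B3LYP-D3(BJ)/def2-SVP; all energies are electronic energies in the gas phase; a reaction energy is the difference between the separate, relaxed molecules of the two sides. This step's reaction energy reads -2.1 kcal/mol at B3LYP/def2-SVP and 2.5 kcal/mol at B3LYP-D3(BJ)/def2-SVP; the shift is +4.6 kcal/mol; the two levels give the reaction energy opposite signs. Over 492 counted steps of this class, shifts run from +3.6 kcal/mol to +5.9 kcal/mol in eight cases of ten, with a median of +4.3 kcal/mol; this step is among those counted and lies inside that span. For a further step in this class, add 4.3 kcal/mol to its reaction energy at B3LYP/def2-SVP to estimate the one at B3LYP-D3(BJ)/def2-SVP, allowing 1.6 kcal/mol (how far the span above reaches from its median); the margin is on the shift between the two levels alone, not on how accurate either level is. On this step: -2.1 kcal/mol plus 4.3 kcal/mol gives 2.2 kcal/mol; at B3LYP-D3(BJ)/def2-SVP the calculation gives 2.5 kcal/mol; 0.3 kcal/mol apart, inside the margin.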